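What happens to the bonds in `O=[C:8]=[CH:7]/[CH:4]=[C:6](/c1ccccc1F)[CH:5]=[CH2:1]>>O=[C:8]1[CH2:1][CH:5]=[C:6](c2ccccc2F)[CH:4]=[CH:7]1`, and how high is the barrier of this step?

One bond has to be made, C8-C1, and no bond has to be broken outright. C8-C1 forms between the ketene carbon that carries the oxygen and the methylene end of the vinyl group. C8-C7 drops to a single bond, and C7-C4 rises to a double bond. C4-C6 drops to a single bond, and C6-C5 rises to a double bond. C5-C1 drops to a single bond.

Read along the chain, the reactant is an open run of six carbons in the order C8, C7, C4, C6, C5, C1, with three double bonds separated by two single bonds. The double bond C4-C6 carries C7 and C5 on the same side as drawn, so both arms of the chain stand on one side of it. The new bond joins the two ends of the run, so a six-membered ring closes, and the step is an isomerisation: one molecule goes in, one molecule comes out, with the same atoms.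

C8 starts with two double bonds, one to oxygen and one to C7, and becomes a ketone carbon with single bonds to C7 and C1. The carbon-oxygen double bond stays. C1 starts as the terminal carbon of a double bond and becomes the ring methylene between C8 and C5. No hydrogen moves: C1 carries two hydrogens on both sides of the arrow, and C7, C4 and C5 carry one each. C6 bears the ortho-fluorophenyl group on both sides, and no bond of that group changes. The product is a ring ketone with two carbon-carbon double bonds, C6-C5 and C7-C4, and the methylene C1 stands next to the carbonyl carbon.

No structure was relaxed in a solvent: each number there rests on single points at the gas-phase geometries and is set against the gas phase; energies are electronic, at B3LYP-D3(BJ)/def2-SVP, the barrier counted from the minimum at the reactant end of the path; 0.5 kcal/mol or less counts as about the same. The calculation gives this ring closure a barrier of 6.5 kcal/mol in the gas phase. For acetonitrile, the conductor-like model lowers the barrier by 0.3 kcal/mol; SMD lowers it by 0.5 kcal/mol: both count as about the same as in the gas phase. For toluene, the conductor-like model lowers the barrier by 0.1 kcal/mol; SMD lowers it by 0.4 kcal/mol: both count as about the same as in the gas phase. In the conductor-like model the barrier comes out about the same in acetonitrile and in toluene: 0.2 kcal/mol apart. Charges are IAO charges. The labelled atoms are the six carbons of the chain as drawn, C8, C7, C4, C6, C5 and C1, and the bonds that change at them are C8-C1, which forms, and C8-C7, C7-C4, C4-C6, C6-C5 and C5-C1, which change order. Signs aside, the labelled atoms bear 0.12 e less charge at the transition state than at the reactant end of the path. Take 100 steps computed alike whose labelled atoms bear over 0.10 e less charge, signs aside, at the transition state: acetonitrile in the conductor-like model lowers the barrier in 31 of them, leaves it about the same in 36 and raises it in 33; this step is among the 36 with about the same barrier; in SMD acetonitrile leaves this step's barrier about the same.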